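Before any computing, look at the drawing. The first molecule is `C[C:1](C)=[S+:9][O-:3]`. C1 carries two methyl groups and is double-bonded to S9, and S9 carries O3. As drawn, S9 has a positive charge and O3 a negative one. The second molecule is `Clc1cccc([C:2]#[CH:4])c1`, a terminal alkyne. C2 carries an aryl ring with a chlorine on it, and C4 carries a hydrogen. So the two ends of the triple bond are plainly different: one has the ring on it, the other has a bare hydrogen.

C1 and O3 are the two ends that have to find a partner, and C2 and C4 are the two ends on offer. They can pair up in two ways, and each way closes a five-membered ring of C1, S9, O3, C2 and C4. One way runs `C[C:1](C)=[S+:9][O-:3].Clc1cccc([C:2]#[CH:4])c1>>C[C:1]1(C)[S:9][O:3][C:2](c2cccc(Cl)c2)=[CH:4]1`. This is the substituted carbon at oxygen path: O3-C2 forms, which puts the oxygen on the aryl-bearing carbon, and C1-C4 forms. The other way runs `C[C:1](C)=[S+:9][O-:3].Clc1cccc([C:2]#[CH:4])c1>>C[C:1]1(C)[S:9][O:3][CH:4]=[C:2]1c1cccc(Cl)c1`. This is the substituted carbon at carbon path: C1-C2 forms, which puts the aryl-bearing carbon next to C1, and O3-C4 forms. In both products C1-S9 drops to a single bond, and the carbon-carbon triple bond ends up as a double bond.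

That leaves three things open. How far has each new bond come at each transition state? How high is each barrier? And do the two products end up at the same energy?

For the transition states, distances come with bond orders, and bond orders are Wiberg bond orders in the IAO basis, at B3LYP-D3(BJ)/def2-SVP. Take the substituted carbon at oxygen path, where the reacting atoms form a ring of five atoms. The optimised structure has lengths of 2.07 Å for C1-C4 and 2.42 Å for O3-C2 at the transition state of the substituted carbon at oxygen path. In terms of bonding, C1-C4 has made 41% of its change in bond order, and O3-C2 has made 20% of its change in bond order.

Now the substituted carbon at carbon path, where the reacting atoms again form a ring of five atoms. The computed structure shows lengths of 2.49 Å for C1-C2 and 1.88 Å for O3-C4 at the transition state of the substituted carbon at carbon path. C1-C2 has made 24% of its change in bond order. O3-C4 has made 40% of its change in bond order.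

Next comes the energy. Both paths start from the same two molecules. Energies are given in electronic energy at ωB97M-V/def2-TZVP//B3LYP-D3(BJ)/def2-SVP in the gas phase and a barrier is counted from the separated molecules, unless something else is named. How high does each barrier come out? The barrier in electronic energy above the separated molecules at ωB97M-V/def2-TZVP//B3LYP-D3(BJ)/def2-SVP in the gas phase on the substituted carbon at carbon path, 23.2 kcal/mol, and that on the substituted carbon at oxygen path, 23.5 kcal/mol, are about the same. Put as one gap, the barrier in electronic energy above the separated molecules at ωB97M-V/def2-TZVP//B3LYP-D3(BJ)/def2-SVP in the gas phase of the substituted carbon at oxygen path and that of the substituted carbon at carbon path lie 0.3 kcal/mol apart, which counts as about the same. Can a name go on either path from these two barriers? The substituted carbon at carbon path and the substituted carbon at oxygen path lie too close to name a winner.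

What sets the two transition states apart? Back on the path that joins O3 to the aryl-bearing carbon, the two new bonds can be set against each other: at the transition state of the substituted carbon at oxygen path, O3-C2 is less advanced than C1-C4. Where do the two structures stand on the way from the starting molecules to the ring? The transition state is early in both paths.

Then the products. Both rings hold the same atoms, but in one O3 is bonded to the aryl-bearing carbon and in the other to the carbon with the hydrogen. How do the two compare in energy? The reaction energy in electronic energy between the separate, relaxed molecules of the two sides at ωB97M-V/def2-TZVP//B3LYP-D3(BJ)/def2-SVP in the gas phase on the substituted carbon at carbon path, -45.4 kcal/mol, is higher than that on the substituted carbon at oxygen path, -48.9 kcal/mol.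

A second look at the two barriers comes from the geometry's own energies. One is a barrier on the substituted carbon at carbon path of 11.9 kcal/mol in electronic energy above the separated molecules at B3LYP-D3(BJ)/def2-SVP in the gas phase. The other is a barrier on the substituted carbon at oxygen path of 12.9 kcal/mol in electronic energy above the separated molecules at B3LYP-D3(BJ)/def2-SVP in the gas phase.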